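The exam question asks for one step to be followed from the drawn structures to its barrier: `c1csc([C:1]#[N+:5][O-:3])c1.O=C[CH:7]=[CH2:6]>>O=C[C@H:7]1[O:3][N:5]=[C:1](c2cccs2)[CH2:6]1`. What does the saddle point of this step look like, and how high does it lie?

As drawn, from left to right, this step is a 1,3-dipolar cycloaddition of a nitrile oxide to an alkene.

Partner A is `[O-:3][N+:5]#[C:1]c1cccs1`, which bears C1, O3 and N5, and partner B is `[CH2:6]=[CH:7]C=O`, which bears C6 and C7.

Begin with the structures. In partner A a thiophene ring sits on C1, C1 is triply bonded to N5, and N5 carries O3; N5 bears the formal positive charge and O3 the formal negative one. In partner B, C6 is a methylene end and C7 bears the aldehyde group. Each end of partner A meets one end of partner B: C1 joins C6 and O3 joins C7. Two bonds form, C1-C6 and O3-C7, and the product has a five-membered ring of C1, N5, O3, C7 and C6. The thiophene ring stays on C1 and the aldehyde group stays on C7. C6-C7 drops to a single bond. C1-N5 is drawn as a triple bond in partner A and as a double bond in the product. O3-N5 is drawn single on both sides.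

Three questions are open. What are the distances between the reacting atoms at the saddle point? Do the new bonds form in one stage? Which partner gives electrons to the other?

Take the distances. The optimised structure has 2.16 Å for C1-C6 and 2.43 Å for O3-C7 at the transition state. In the product the same bonds stand at C1-C6 at 1.51 Å at the product end of the path and O3-C7 at 1.44 Å.

How far has each bond come? Here charges are IAO charges and bond orders are Wiberg bond orders in the IAO basis, at B3LYP-D3(BJ)/def2-SVP. The two new bonds show a bond order of 0.32 for C1-C6 at the transition state and a bond order of 0.17 for O3-C7. The bonds of the partners stand at a bond order of 2.03 for C1-N5, a bond order of 1.61 for C6-C7 and a bond order of 1.44 for O3-N5. In terms of progress, C1-C6 has made 32% of its change in bond order, and O3-C7 has made 18% of its change in bond order. On average the two forming bonds stand at 25% of their change in bond order.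

What is the sequence along the path? Along the path O3-C7 lags behind C1-C6. The calculation reports a synchronicity of 0.73 at the transition state. Along the path the bonds change in one stage, and the saddle point is early.

The electrons come next. Partner A has given up 0.04 e of charge at the transition state, and partner B has taken up 0.04 e of charge at the transition state.

How high is the climb, and where does the step end? For the heights, unless the sentence names something else, read every energy as electronic energy at M06-2X/def2-TZVP on geometries from B3LYP-D3(BJ)/def2-SVP in the gas phase and every barrier as measured from the complex of the two partners. The calculation gives a barrier of 16.3 kcal/mol at M06-2X/def2-TZVP//B3LYP-D3(BJ)/def2-SVP in the gas phase, in electronic energy, above the complex of the two partners. The step closes with a reaction energy of -41.9 kcal/mol at M06-2X/def2-TZVP//B3LYP-D3(BJ)/def2-SVP in the gas phase, in electronic energy, between the minima at the two ends of the path.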